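`C[Si:2](C)(C)[C:6](c1cccc(C#N)c1)=[O:4]>>C[Si:2](C)(C)[O:4][C:6]c1cccc(C#N)c1`

`C[Si:2](C)(C)[C:6](CC#N)=[O:4]>>C[Si:2](C)(C)[O:4][C:6]CC#N`

The pair shown is made of two reactions of a single class: from left to right as drawn, a 1,2-shift of silicon from carbon to oxygen in an acylsilane each time.

A single group separates the two reactions: the one on C6, a 3-cyanophenyl group in the 3-cyanophenyl member and a cyanomethyl group in the cyanomethyl member. On the left-hand side of each reaction stands an acylsilane, in which C6 carries that group, a double bond to O4 and a bond to Si2, and Si2 carries three methyl groups. On the right-hand side stands an isomer of it, in which Si2 is bonded to O4, O4 is bonded to C6, and C6 has two bonds, one to O4 and one to the group. The right-hand side has the bond Si2-O4, which the left-hand side lacks; Si2-C6 breaks; C6-O4 drops to a single bond. The changed group is bonded to C6 on both sides, and C6 is an atom whose bonds change. In the 3-cyanophenyl member a ring carbon makes that bond, and one further ring carbon lies between it and the ring carbon bearing the cyano group. In the cyanomethyl member a methylene carbon makes that bond and bears the cyano group itself.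

The same structures, optimised at B3LYP-D3(BJ)/def2-SVP, are used for both kinds of energy, and the harmonic frequencies come from that level; which member has the lower, that is the more negative, reaction energy is said only for differences above 1.0 kcal/mol; only the kind of energy changes; level and medium stay B3LYP-D3(BJ)/def2-SVP and the gas phase; both reaction energies are defined alike: the difference between the reactant and the product, each at its lowest located minimum, with the left-hand side subtracted; each free energy is that of ideal gases at 1 atm and 298.15 K. Taken in electronic energy, the reaction energy is 28.0 kcal/mol in the 3-cyanophenyl member's case and 30.9 kcal/mol in the cyanomethyl member's; the two differ by 2.9 kcal/mol, with the 3-cyanophenyl member the lower. In free energy, 26.9 kcal/mol is computed as the reaction energy of the 3-cyanophenyl member, 29.5 kcal/mol as that of the cyanomethyl member, so that the 3-cyanophenyl member lies 2.6 kcal/mol lower. Subtracting the 3-cyanophenyl member's reaction energy from the cyanomethyl member's gives the energy of a formal exchange: the cyanomethyl member's reaction forwards, the 3-cyanophenyl member's backwards. On going from electronic energy to free energy the reaction energy of the 3-cyanophenyl member shifts by -1.1 kcal/mol, the one of the cyanomethyl member by -1.4 kcal/mol; that takes the difference from +2.9 kcal/mol to +2.6 kcal/mol: a change of 0.3 kcal/mol. From 80 reactions of this class 98 pairs were formed and counted: this change of the kind of energy shifts a reaction energy by 0.8 kcal/mol and the difference within a pair by 0.4 kcal/mol, median sizes; in eight pairs out of ten the difference changes by at most 0.6 kcal/mol; 47 pairs can be ranked in electronic energy, and in free energy the ranking is unchanged in 41, reversed in none and lost, as too close, in 6; this pair was itself counted. For one more pair from the class, take the difference as it stands in electronic energy and use that value in free energy: eight pairs out of ten stay within 0.6 kcal/mol; the ranking is kept in 41 of 47 ranked pairs; for a single reaction energy the median shift is 0.8 kcal/mol, two times the difference's 0.4 kcal/mol or more; agreement between the two settings is counted; the accuracy of the harmonic treatment is a separate matter. In this pair the difference changes by 0.3 kcal/mol, within the rule's 0.6 kcal/mol; in electronic energy as in free energy, the lower reaction energy belongs to the 3-cyanophenyl member.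

How often such an estimate holds was counted on some computed cases of the class; for further cases it may hold less often.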